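Trust only what is drawn: `C[C:6]#[N+:5][CH-:9]/[CH:7]=[C:10](/c1ccccc1)[CH3:3]>>C/[CH:6]=[N:5]/[CH:9]=[CH:7]\[C:10](c1ccccc1)=[CH2:3]`. On the left, C6 carries a methyl group and is joined to N5 by a triple bond, and N5 bears the formal plus charge. N5 is joined to C9, which bears the formal minus charge and one hydrogen. C9 is joined to C7, which also has one hydrogen, and a double bond links C7 to C10. C10 holds two groups, a phenyl ring and the methyl group of C3, and H3 is one of the three hydrogens on C3. C6 has no hydrogen on the left. On the right it holds H3 beside its methyl group, C3 has become a methylene end, and both formal charges are gone. So H3-C3 breaks and H3-C6 forms. The drawing also demands this: C3-C10 rises to a double bond, C7-C9 rises to a double bond, C10-C7 drops to a single bond, and N5-C6 drops to a double bond. H3 leaves one end of the chain C3, C10, C7, C9, N5, C6 and arrives at the other.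

As drawn, from left to right, this step is a [1,6] shift of hydrogen from a methyl group, cis to the dipole on the far carbon of the vinyl group, to the nitrile carbon of a C-vinyl nitrile ylide, giving a 2-azatriene.

The drawing leaves open where the transition state lies on the path, how high it stands, and what the bonds look like on either side of it. Every number from here on comes from the calculation. For the energies, the level is B3LYP-D3(BJ)/def2-SVP in the gas phase, the energies are given in electronic energy and a barrier is counted from the minimum at the reactant end of the path, unless something else is named. For the bonds, the charges are IAO charges and the bond orders are of Wiberg's kind, in the IAO basis.

Start with H3 near the beginning of the stretch: how far is it from C6, and how firmly does C3 still hold it? Once 2% of the stretch of the path in which the bonds change lies behind, the electronic energy at B3LYP-D3(BJ)/def2-SVP in the gas phase has come to 4.2 kcal/mol above the minimum at the reactant end of the path; H3-C6 measures 2.16 Å (bond order 0.05), H3-C3 measures 1.11 Å (0.90).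

Where does the transition state lie? The transition state is reached at 64% of the stretch of the path in which the bonds change.

How high does it stand? The climb comes out as a barrier of 10.2 kcal/mol at B3LYP-D3(BJ)/def2-SVP in the gas phase, in electronic energy, above the minimum at the reactant end of the path. Beside it stands a barrier of 11.9 kcal/mol at ωB97M-V/def2-TZVP//B3LYP-D3(BJ)/def2-SVP in the gas phase, in electronic energy, above the minimum at the reactant end of the path.

Judged by bond orders, what kind of transition state is this? Early or late is judged here by the bond orders: on average the two forming and breaking bonds have come 42% of their way at the transition state (early under 40%, late over 60%), which makes it central; the place on the way, in per cent of the stretch, is a second measure. Along the path the bonds change in one stage.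

Now test the other side with the same two bonds: which carbon holds H3 at the close of the stretch? Once 97% of the stretch of the path in which the bonds change lies behind, the electronic energy at B3LYP-D3(BJ)/def2-SVP in the gas phase has come to 5.2 kcal/mol below the minimum at the reactant end of the path; H3-C6 measures 1.10 Å (bond order 0.86), H3-C3 measures 1.98 Å (0.05).

The point at 97% of that stretch is not the path's end: its energy stands 11.8 kcal/mol above the minimum at the product end of the path. The step as a whole carries a reaction energy of -17.0 kcal/mol at B3LYP-D3(BJ)/def2-SVP in the gas phase, in electronic energy, between the minima at the two ends of the path. With the geometries unchanged, a better level, ωB97M-V/def2-TZVP, gives this step a reaction energy of -24.5 kcal/mol.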